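Let us read what sits on the reacting atoms in `[C@@H]1(C(=O)N)C(=C[C@@H]2CN1C(=O)N2O[CH2:9])C.O=C([CH:3]=[CH2:5])OC>>N12C[C@@H](C=C(C)[C@H]1C(=O)N)N(O[CH2:9][CH2:5][CH:3]C(OC)=O)C2=O`. C9 is a methylene carbon with an unpaired electron, bound to an oxygen, and that oxygen is bound to a ring nitrogen of the urea in the substrate. C5 is the unsubstituted methylene end of the methyl acrylate, and its neighbour C3 carries the ester group. One bond forms, C9-C5, and C5-C3 becomes a single bond. As drawn, the step is an addition of a carbon radical to an alkene that bears an acceptor group.

The forecaster reasoned that the oxygen lone pair would make the radical at C9 nucleophilic. It expected a good match with the acrylate, with polar stabilisation at the transition state. It judged that attack at the methylene end should meet little resistance. The forecaster reasoned that the urea and amide groups would hold the acrylate by dipolar contacts, and that losing some of this attraction at the reactive alignment would add to the barrier. The forecaster expected a reactant-like transition state with the forming bond stretched beyond a normal single bond. It reasoned that the stabilised radical and the strong exothermicity would push that separation slightly longer.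

Take the alkene: the computation finds C5-C3 measuring 1.32 Å at the path's reactant end. Now the forming bond: we read a C9-C5 distance of 2.26 Å at the saddle, beside C5-C3 measuring 1.36 Å at the transition state. The guess of 2.33 Å for C9-C5 was 0.07 Å too long. Turning to what the step makes, we have C9-C5 of length 1.53 Å at the end of the path and a C5-C3 distance of 1.48 Å in the path's last minimum.

How high is the climb? The measure is gas-phase electronic energy, from the complex of the two partners. The neural network potential OrbMol v2 produced structures and energies. The step costs an 8.9 kcal/mol barrier. As for that height, the blind guess of 6.0 kcal/mol for the barrier came out 2.9 kcal/mol too low. Where does the step land? We find a -25.8 kcal/mol reaction energy, between the path's two minima. The barrier is counted from one conformer and arrangement of the partners, and a lower one is not ruled out. The potential imitates ωB97M-V with def2-TZVPD.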